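As drawn, the reactant `C[C:2](=[CH2:9])[O:4][CH2:6]/[CH:7]=[CH:1]/C#N` is an ether in which O4 joins two unsaturated fragments. On one side O4 is bonded to C2, which carries a methyl group and is doubly bonded to the terminal methylene C9. On the other side O4 is bonded to the methylene C6. C6 is bonded to C7, C7 is doubly bonded to C1, and C1 bears the cyano group. In the product `C[C:2]([CH2:9][C@H:1](C#N)[CH:7]=[CH2:6])=[O:4]`, C9 is attached to C1, C2 has become the carbon of a methyl ketone, and C6 is a terminal methylene of a vinyl group on C1.

The bond changes can be read from these two drawings. C9-C1 forms and O4-C6 breaks. C2-O4 rises to a double bond, as does C6-C7. C9-C2 drops to a single bond, as does C7-C1. At the saddle point the reacting atoms C9, C2, O4, C6, C7 and C1 form a ring of six atoms, and the optimised structure has it as a boat.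

The saddle point and the minima on both sides were optimised at B3LYP-D3(BJ)/def2-SVP; the other levels enter as single points on those geometries. How far does the barrier of this step differ when the level is changed, and in which direction? The convention comes first: barriers are counted from the reactant at its lowest located minimum; unless something else is named they are given in electronic energy, in the gas phase, at B3LYP-D3(BJ)/def2-SVP.

The shifts are taken level by level. For the first alternative, in electronic energy in the gas phase, the change from B3LYP-D3(BJ)/def2-SVP to B3LYP/6-31G(d)//B3LYP-D3(BJ)/def2-SVP raises the barrier, counted from the reactant at its lowest located minimum, by 2.2 kcal/mol. For the next, in electronic energy in the gas phase, the change from B3LYP-D3(BJ)/def2-SVP to PBE0-D3(BJ)/def2-TZVP//B3LYP-D3(BJ)/def2-SVP raises the barrier, counted from the reactant at its lowest located minimum, by 2.3 kcal/mol. With a third level, in electronic energy in the gas phase, the change from B3LYP-D3(BJ)/def2-SVP to M06-2X/def2-TZVP//B3LYP-D3(BJ)/def2-SVP raises the barrier, counted from the reactant at its lowest located minimum, by 7.8 kcal/mol. Finally, in electronic energy in the gas phase, the change from B3LYP-D3(BJ)/def2-SVP to ωB97X-D/def2-SVP//B3LYP-D3(BJ)/def2-SVP raises the barrier, counted from the reactant at its lowest located minimum, by 7.6 kcal/mol.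

How high, then, are the barriers themselves? The geometry's own level yields a barrier of 31.8 kcal/mol in electronic energy above the reactant at its lowest located minimum at B3LYP-D3(BJ)/def2-SVP in the gas phase. The single points come in the same order, beginning with a barrier of 34.0 kcal/mol in electronic energy above the reactant at its lowest located minimum at B3LYP/6-31G(d)//B3LYP-D3(BJ)/def2-SVP in the gas phase. Next stands a barrier of 34.1 kcal/mol in electronic energy above the reactant at its lowest located minimum at PBE0-D3(BJ)/def2-TZVP//B3LYP-D3(BJ)/def2-SVP in the gas phase. The calculation then finds a barrier of 39.6 kcal/mol in electronic energy above the reactant at its lowest located minimum at M06-2X/def2-TZVP//B3LYP-D3(BJ)/def2-SVP in the gas phase. The series of barriers closes with a barrier of 39.4 kcal/mol in electronic energy above the reactant at its lowest located minimum at ωB97X-D/def2-SVP//B3LYP-D3(BJ)/def2-SVP in the gas phase.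

What does each level give for the energy of the reaction? The starting value is a -15.0 kcal/mol reaction energy in electronic energy between the separate, relaxed molecules of the two sides at B3LYP-D3(BJ)/def2-SVP in the gas phase. The first single point has a -13.9 kcal/mol reaction energy in electronic energy between the separate, relaxed molecules of the two sides at B3LYP/6-31G(d)//B3LYP-D3(BJ)/def2-SVP in the gas phase. It is succeeded by a -16.1 kcal/mol reaction energy in electronic energy between the separate, relaxed molecules of the two sides at PBE0-D3(BJ)/def2-TZVP//B3LYP-D3(BJ)/def2-SVP in the gas phase. Then comes a -14.8 kcal/mol reaction energy in electronic energy between the separate, relaxed molecules of the two sides at M06-2X/def2-TZVP//B3LYP-D3(BJ)/def2-SVP in the gas phase. The remaining entry is a -17.4 kcal/mol reaction energy in electronic energy between the separate, relaxed molecules of the two sides at ωB97X-D/def2-SVP//B3LYP-D3(BJ)/def2-SVP in the gas phase.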